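Which bonds have to be made and which broken in `[cH:11]1[cH:5][n:7][n:3][cH:2][n:6]1.CN(C)[CH:8]=[CH2:1]>>CN(C)[C@@H:8]1[C@H:5]2[CH:11]=[N:6][C@H:2]([N:3]=[N:7]2)[CH2:1]1`? The step drawn here, read from left to right, is a Diels-Alder reaction of an azine with an alkene.

Two bonds form, and you can name them at once: C5-C8 and C2-C1. Each one joins a carbon of the alkene to a carbon of the azine. Where do they land on the azine? Read its ring round from C2: C2, N3, N7, C5, C11, N6, and back to C2. You have a six-membered ring of three carbons and three nitrogens, and each carbon bears one hydrogen and nothing else. C2 and C5 are three bonds apart along either path round the ring.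

Now the alkene. Its two carbons are C8 and C1. C8 bears the dimethylamino group and one hydrogen, and C1 is a methylene end with two hydrogens. C8 bonds to C5, and C1 bonds to C2. The dimethylamino nitrogen keeps its two methyl groups and stays out of the list of changing bonds.

And what is broken? No bond comes apart outright; the rest of the change lies in bond orders. C8-C1 drops to a single bond. In the azine ring, C5-N7, N3-C2, C11-C5 and C2-N6 each drop to a single bond. N7-N3 rises to a double bond, and C11-N6 rises to a double bond as well.

What is new in the product? A bicyclic skeleton: C5 and C2 are bridgeheads, each still bearing its hydrogen, and three two-atom bridges link them, namely N7 with N3, C11 with N6, and C8 with C1.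

Barriers from the separated molecules, in electronic energy, in the gas phase, on geometries optimised at B3LYP-D3(BJ)/def2-SVP. From B3LYP-D3(BJ)/def2-SVP to B3LYP-D3(BJ)/def2-TZVP this step's barrier goes from 10.1 kcal/mol to 14.1 kcal/mol: by +4.0 kcal/mol. Over 221 steps of the class, computed alike, that change has a median of +4.3 kcal/mol; its middle eight tenths run from +3.6 kcal/mol to +5.5 kcal/mol: this step lies inside that span. What to allow for on a next step of this class computed alike: 1.2 kcal/mol around the barrier at B3LYP-D3(BJ)/def2-SVP with the class's median added, as in eight of ten or more of these steps. Tried on this step: 14.4 kcal/mol expected, 14.1 kcal/mol found at B3LYP-D3(BJ)/def2-TZVP: off by 0.3 kcal/mol, inside the allowance.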